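`COC[C@@H:2](C)[c:9]1[n:5][o:7][c:6](=O)[o:8]1`

On the ring carbon C9 of the dioxazolone `COC[C@@H:2](C)[c:9]1[n:5][o:7][c:6](=O)[o:8]1` sits the secondary carbon C2, which bears a methyl group and a methoxymethyl group. C9 lies between N5 and O8 in a five-membered ring, and O7 links N5 to C6, the carbonyl carbon next to O8. The reaction as drawn is `COC[C@@H:2](C)[c:9]1[n:5][o:7][c:6](=O)[o:8]1>>COC[C@@H:2](C)[N:5]=[C:9]=[O:8].O=[C:6]=[O:7]`. The step drawn here, read from left to right, is a loss of carbon dioxide from a dioxazolone to an isocyanate (the Lossen type). As drawn, C2-N5 forms, while C2-C9, N5-O7 and C6-O8 break. C2 thus passes from C9 to N5. C9-O8 rises to a double bond, and so does O7-C6. C6 leaves with O7 as carbon dioxide, and N5, C9 and O8 stay behind in the isocyanate `COC[C@@H](C)N=C=O`.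

The forecaster reasoned that the weak bond between N5 and O7 would ease the cleavage. It reasoned that the stability of the departing carbon dioxide would help as well. The forecaster thought that a secondary migrating carbon should move somewhat more readily than a primary one. The ether oxygen should neither help nor hurt much. The forecaster assumed that heating alone should bring such a ring to decompose. The forecaster reasoned that new double bonds in carbon dioxide and the isocyanate would replace a weak nitrogen-oxygen bond and a carbon-oxygen single bond. The step should be strongly downhill in electronic energy.

Energies are given in electronic energy at ωB97M-V/def2-TZVP//B3LYP-D3(BJ)/def2-SVP in the gas phase, unless something else is named, and a barrier is counted from the reactant at its lowest located minimum. For this saddle point the calculation gives a 42.8 kcal/mol barrier in electronic energy above the reactant at its lowest located minimum at ωB97M-V/def2-TZVP//B3LYP-D3(BJ)/def2-SVP in the gas phase. The blind forecast of 33.0 kcal/mol for the barrier in electronic energy above the reactant at its lowest located minimum at ωB97M-V/def2-TZVP//B3LYP-D3(BJ)/def2-SVP in the gas phase came out 9.8 kcal/mol too low.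

The next kind of energy brings in the zero-point term, and the count becomes a 39.7 kcal/mol barrier in electronic energy with zero-point energy above the reactant at its lowest located minimum at ωB97M-V/def2-TZVP//B3LYP-D3(BJ)/def2-SVP in the gas phase. Going from electronic energy to electronic energy with zero-point energy at B3LYP-D3(BJ)/def2-SVP in the gas phase lowers the barrier, counted from the reactant at its lowest located minimum, by 3.1 kcal/mol. The enthalpy of activation is the enthalpy difference between the transition state and the reactant, which adds thermal energy and the pressure-volume term to the electronic and zero-point energies. In enthalpy the step has a 40.4 kcal/mol barrier in enthalpy above the reactant at its lowest located minimum at ωB97M-V/def2-TZVP//B3LYP-D3(BJ)/def2-SVP in the gas phase. Free energy comes next, with a 39.1 kcal/mol barrier in free energy (harmonic, 1 atm) above the reactant at its lowest located minimum at ωB97M-V/def2-TZVP//B3LYP-D3(BJ)/def2-SVP in the gas phase. Going from electronic energy to free energy (harmonic, 1 atm) at B3LYP-D3(BJ)/def2-SVP in the gas phase lowers the barrier, counted from the reactant at its lowest located minimum, by 3.7 kcal/mol. The treatment of the low modes is a further choice, and here the calculation arrives at a 39.2 kcal/mol barrier in free energy (low modes after Grimme, 1 atm) above the reactant at its lowest located minimum at ωB97M-V/def2-TZVP//B3LYP-D3(BJ)/def2-SVP in the gas phase. The standard state is the remaining choice, with a 39.1 kcal/mol barrier in free energy (harmonic, 1 M) above the reactant at its lowest located minimum at ωB97M-V/def2-TZVP//B3LYP-D3(BJ)/def2-SVP in the gas phase and a 39.2 kcal/mol barrier in free energy (low modes after Grimme, 1 M) above the reactant at its lowest located minimum at ωB97M-V/def2-TZVP//B3LYP-D3(BJ)/def2-SVP in the gas phase.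

The starting point of the count is a separate matter. The path has its own minimum on the reactant side. That minimum gives the step a 40.9 kcal/mol barrier in electronic energy above the minimum at the reactant end of the path at ωB97M-V/def2-TZVP//B3LYP-D3(BJ)/def2-SVP in the gas phase.

Where does the step lead? The path ends with a reaction energy of -40.3 kcal/mol in electronic energy between the minima at the two ends of the path at ωB97M-V/def2-TZVP//B3LYP-D3(BJ)/def2-SVP in the gas phase. The same path also has a reaction energy of -45.6 kcal/mol in electronic energy between the minima at the two ends of the path at B3LYP-D3(BJ)/def2-SVP in the gas phase. The molecules themselves give a reaction energy of -38.2 kcal/mol in electronic energy between the separate, relaxed molecules of the two sides at ωB97M-V/def2-TZVP//B3LYP-D3(BJ)/def2-SVP in the gas phase. The blind forecast of -55.0 kcal/mol for the reaction energy in electronic energy between the separate, relaxed molecules of the two sides at ωB97M-V/def2-TZVP//B3LYP-D3(BJ)/def2-SVP in the gas phase came out 16.8 kcal/mol too low.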